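Class, read this reaction before anything else: `O=C(CN/C=C/C=N/C[C@@]([NH2+:10]CCC)([O-:5])OCC(F)(F)F)O.c1cc[nH:1][c:2](c1)=[O:4]>>FC(F)(CO[C@@]([OH:5])([NH:10]CCC)C/N=C/C=C/NCC(=O)O)F.[n:1]1cccc[c:2]1[OH:4]`.

What would you notice at a glance? The forecaster thought of the charges: in the gas phase the reactant should have nothing to stabilise it except its internal electrostatics and its weak contacts to the pyridone. The step is a proton relay by way of 2-pyridone that turns a zwitterionic tetrahedral adduct into the neutral one.

Let us read the drawing together. The central carbon of the substrate bears N10, O5, the trifluoroethoxy group and a chain. N10 carries the positive charge and O5 the negative one. The pyridone is a six-membered ring. It bears H1 on N1 and O4 on C2. N10-H10 breaks and N1-H1 breaks, while O5-H1 forms and H10-O4 forms. On the product side, the former H1 sits on O5 and the former H10 sits on O4.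

How reactive are those two charged ends? The forecaster judged the alkoxide to be extremely basic, although the trifluoroethoxy group on the same carbon should temper it slightly. It expected the ammonium proton to be quite acidic too.

And the energy? The forecaster mistook the hydroxypyridine for the less favoured tautomer (on its own in the gas phase it is slightly the more stable one), and reasoned that removing the charge separation should release far more energy than the shift to that tautomer would cost. It expected a shallow reactant minimum, and it judged the barrier to be mainly the cost of compressing the cyclic array and shifting the proton.

Where should H1 sit at the saddle point? The forecaster reasoned that the strongest base present should pull H1 towards O5. It expected the weak contact to O5 to stretch N1-H1 in the reactant. It expected H1 to lie near the middle and slightly closer to N1 because the step should be so exothermic.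

Now to the calculation. Both geometries and energies rest on OrbMol v2 (a neural network potential). Counting starts at the minimum at the start of the path, in gas-phase electronic energy; at the reactant end the molecules form a single complex.

How high is the climb? The reactants face a 5.2 kcal/mol barrier. The blind forecast of 2.5 kcal/mol for the barrier lies 2.7 kcal/mol under the calculated value. The barrier counts from one arrangement and conformer of the partners, and a lower one may exist.

Next, look at H10, the proton on the ammonium side. The calculation gives an N10-H10 separation of 1.04 Å in the path's first minimum and N10-H10 measuring 1.13 Å in the transition structure. On the receiving side, the optimised structures give an H10-O4 distance of 1.43 Å at the saddle and H10-O4 measuring 1.00 Å at the path's product end.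

Bond orders are of Wiberg's kind, computed with GFN2-xTB. How far have these bonds changed? For the proton H10, you have an N10-H10 bond order of 0.63 at the saddle point and an H10-O4 bond order of 0.24. The carbon-oxygen bond of the pyridone shows an O4-C2 bond order of 1.35. For H1, the pair is an N1-H1 bond order of 0.26 and an O5-H1 bond order of 0.60.

Now the lengths around H1, with the nitrogen side in view. You can read N1-H1 measuring 1.05 Å at the path's start and N1-H1 measuring 1.45 Å in the transition state. The guess of 1.22 Å for N1-H1 is 0.23 Å shorter than the calculated value.

What about the oxygen side? There you find an O5-H1 length of 0.99 Å at the product end and O5-H1 measuring 1.09 Å at the transition state. The guess of 1.28 Å for O5-H1 is 0.19 Å longer than the calculated value. The potential aims to copy ωB97M-V in def2-TZVPD. The energy of the saddle point was lowered by three tenths of a kcal/mol, a shift fitted to DFT on like steps. Electronic energies include no zero-point energy, while a hydrogen moves in this step.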